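`CS[C:3](=[S:4])[O:2][c:6]1cccc(-c2cccc(C#N)c2)c1`

Start with what the drawing can settle. C6 is a carbon of a benzene ring, and that ring carries a second benzene ring with a cyano group on it. O2 sits on C6 and links it to C3. C3 also holds S4 through a double bond and carries a methylthio group. What does the step do to these atoms? The step as drawn is `CS[C:3](=[S:4])[O:2][c:6]1cccc(-c2cccc(C#N)c2)c1>>CS[C:3]([S:4][c:6]1cccc(-c2cccc(C#N)c2)c1)=[O:2]`.

As drawn, from left to right, this step is a 1,3 shift of an aryl group from oxygen to sulfur in O-aryl thiono compounds.

Reading the two sides against each other, C6-S4 forms and C6-O2 breaks, while O2-C3 rises to a double bond and C3-S4 drops to a single bond. The drawing stops there, and it carries no energy.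

Which level stands behind the structures? The saddle point and the minima on both sides were optimised at B3LYP-D3(BJ)/def2-SVP, and every other level here is a single point on those geometries. Three things remain open. How far does each other level shift the barrier? How high does the barrier stand at each level? And where does the product lie against the reactant?

One convention has to be fixed before any number is taken up. Energies are given in electronic energy at B3LYP-D3(BJ)/def2-SVP in the gas phase and a barrier is counted from the reactant at its lowest located minimum, unless something else is named.

What happens at B3LYP/6-31G(d)? In electronic energy in the gas phase, the change from B3LYP-D3(BJ)/def2-SVP to B3LYP/6-31G(d)//B3LYP-D3(BJ)/def2-SVP moves the barrier, counted from the reactant at its lowest located minimum, by 1.0 kcal/mol: the two values count as about the same. And at B3LYP-D3(BJ)/6-31G(d)? In electronic energy in the gas phase, the change from B3LYP-D3(BJ)/def2-SVP to B3LYP-D3(BJ)/6-31G(d)//B3LYP-D3(BJ)/def2-SVP moves the barrier, counted from the reactant at its lowest located minimum, by 1.0 kcal/mol: the two values count as about the same. What of B3LYP-D3(BJ)/def2-TZVP? In electronic energy in the gas phase, the change from B3LYP-D3(BJ)/def2-SVP to B3LYP-D3(BJ)/def2-TZVP//B3LYP-D3(BJ)/def2-SVP lowers the barrier, counted from the reactant at its lowest located minimum, by 2.6 kcal/mol.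

Two levels with other functionals remain to be asked. What does M06-2X/6-31G(d) do? In electronic energy in the gas phase, the change from B3LYP-D3(BJ)/def2-SVP to M06-2X/6-31G(d)//B3LYP-D3(BJ)/def2-SVP raises the barrier, counted from the reactant at its lowest located minimum, by 4.7 kcal/mol. And ωB97X-D/def2-SVP? In electronic energy in the gas phase, the change from B3LYP-D3(BJ)/def2-SVP to ωB97X-D/def2-SVP//B3LYP-D3(BJ)/def2-SVP raises the barrier, counted from the reactant at its lowest located minimum, by 3.8 kcal/mol.

A shift is a difference, and a careful reader also wants to know the heights themselves. Level after level on the same structures (the saddle point and the minima on both sides, from B3LYP-D3(BJ)/def2-SVP), the barrier in electronic energy above the reactant at its lowest located minimum in the gas phase reads 40.5 kcal/mol at B3LYP-D3(BJ)/def2-SVP, 39.5 kcal/mol at B3LYP/6-31G(d), 39.5 kcal/mol at B3LYP-D3(BJ)/6-31G(d), 37.9 kcal/mol at B3LYP-D3(BJ)/def2-TZVP, 45.2 kcal/mol at M06-2X/6-31G(d) and 44.3 kcal/mol at ωB97X-D/def2-SVP.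

Now the other end of the step: where does the product lie at each of these levels? The calculation arrives at a reaction energy that comes to -13.5 kcal/mol in electronic energy between the reactant and the product, each at its lowest located minimum at B3LYP-D3(BJ)/def2-SVP in the gas phase. Next stands a reaction energy that comes to -13.2 kcal/mol in electronic energy between the reactant and the product, each at its lowest located minimum at B3LYP/6-31G(d)//B3LYP-D3(BJ)/def2-SVP in the gas phase. Then comes a reaction energy that comes to -13.4 kcal/mol in electronic energy between the reactant and the product, each at its lowest located minimum at B3LYP-D3(BJ)/6-31G(d)//B3LYP-D3(BJ)/def2-SVP in the gas phase. Beside these stands a reaction energy that comes to -15.9 kcal/mol in electronic energy between the reactant and the product, each at its lowest located minimum at B3LYP-D3(BJ)/def2-TZVP//B3LYP-D3(BJ)/def2-SVP in the gas phase. The two levels with other functionals give a reaction energy that comes to -11.9 kcal/mol in electronic energy between the reactant and the product, each at its lowest located minimum at M06-2X/6-31G(d)//B3LYP-D3(BJ)/def2-SVP in the gas phase and a reaction energy that comes to -13.5 kcal/mol in electronic energy between the reactant and the product, each at its lowest located minimum at ωB97X-D/def2-SVP//B3LYP-D3(BJ)/def2-SVP in the gas phase.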